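Reading `C[C:9]#[C:8][CH2:4][N@@+:5](C)(Cc1ccccc1)[O-:2]>>C[C:9](=[C:8]=[CH2:4])[O:2][N:5](C)Cc1ccccc1`, the bonds to account for are plain: C9-O2 forms and C4-N5 breaks. The step drawn here, read from left to right, is a [2,3] shift of propargylamine N-oxides to O-allenyl hydroxylamines. Around them, N5 carries a formal plus charge, a methyl group and a benzyl group, and it stays bonded to O2, which carries the formal minus charge. C4 is a methylene carbon joined to C8, and C9 bears a methyl group at the far end of the triple bond. The carbon chain has to change too: C9-C8 is triple on the left and double on the right, and C8-C4 rises to a double bond. In the product, O2 sits between C9 and N5, and no formal charges remain. That leaves some practical questions. How stretched are the two reacting bonds at the saddle point? Does one of them run ahead of the other? Where does the charge go? How high is the climb, and where does the step end?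

The saddle point shows C9-O2 at 2.15 Å and C4-N5 at 2.02 Å at the transition state. For comparison, the two ends of the path have C4-N5 at 1.53 Å at the reactant end of the path and C9-O2 at 1.38 Å at the product end of the path. The bond orders are of Wiberg's kind, in the IAO basis and the charges are IAO charges, at B3LYP-D3(BJ)/def2-SVP. Which of the two bonds has come further? C9-O2 stands at 25% of its change in bond order at the transition state, and C4-N5 stands at 49% of its change in bond order. Put directly, at the transition state, C9-O2 is less advanced than C4-N5. Where does this saddle point lie between the two ends? The two forming and breaking bonds have made 37% of their change in bond order on average at the transition state, and the transition state is early.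

Now the charge. The oxygen starts out as the negative end of the molecule, and the calculation has -0.70 e on O2 at the reactant end of the path and -0.50 e on O2 at the transition state. Over at the methylene carbon, the structures have -0.16 e on C4 at the reactant end of the path and -0.23 e on C4 at the transition state.

Next, the height of the climb. Unless something else is named, barriers are counted from the reactant at its lowest located minimum and given in electronic energy, in the gas phase, at ωB97M-V/def2-TZVP//B3LYP-D3(BJ)/def2-SVP. How much does that height depend on the functional? Across the methods tried, the barrier in electronic energy above the reactant at its lowest located minimum in the gas phase, always with the saddle point and the minima on both sides as optimised at B3LYP-D3(BJ)/def2-SVP, comes to 15.9 kcal/mol at B3LYP-D3(BJ)/def2-SVP, 26.3 kcal/mol at M06-2X/6-311+G(d,p), 18.3 kcal/mol at PBE0-D3(BJ)/def2-SVP, 21.3 kcal/mol at ωB97X-D/def2-SVP and 24.3 kcal/mol at ωB97M-V/def2-TZVP. What happens once a solvent surrounds the molecule? With the polar solvent, the barrier, counted from the reactant at its lowest located minimum, rises by 3.4 kcal/mol on the way from the gas phase into a conductor-like polarizable continuum model of acetonitrile, at B3LYP-D3(BJ)/def2-SVP, in electronic energy. With the nonpolar one, the barrier, counted from the reactant at its lowest located minimum, rises by 1.9 kcal/mol on the way from the gas phase into a conductor-like polarizable continuum model of toluene, at B3LYP-D3(BJ)/def2-SVP, in electronic energy.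

The step ends in `C=C=C(C)ON(C)Cc1ccccc1`, with a -10.8 kcal/mol reaction energy at ωB97M-V/def2-TZVP//B3LYP-D3(BJ)/def2-SVP in the gas phase, in electronic energy, between the reactant and the product, each at its lowest located minimum.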